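How far apart do the two calculated barriers of this step lie, and what do I allow for on a next step of its kind?

Start with the groups on the reacting atoms in `C=[N:3][C:4](=O)[NH:9][C:5](=C)C>>C=[N:3][C:5](=C)C.O=[C:4]=[NH:9]`: N3 bears a methylene group through a double bond, C4 is a carbonyl carbon, N9 bears one hydrogen, and C5 bears a methyl group and a methylene end. The class of this step gathers steps that start from one molecule, drawn from a public data set and recomputed alike, in each of which, as here, a carbon-nitrogen bond forms, two carbon-nitrogen bonds break and a carbon-nitrogen single bond becomes a double bond. Of a structure only the changing bonds, and which of them have an atom in common, decide on membership; 10 non-hydrogen atoms is the largest member's size.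

The reactant is a single open chain in which C4 links the two nitrogens N3 and N9, and N9 in turn links C4 to C5. N3 and C5 are the two ends of this stretch of chain, with C4 and N9 between them. The new bond C5-N3 forms across that stretch. N9-C5 breaks and C4-N3 breaks, and N9-C4 rises to a double bond. At the saddle point N3, C4, N9 and C5 are the reacting atoms, and they form a ring of four atoms. The step gives two molecules. One is an azadiene, in which C5 bears N3 in place of N9. The other is isocyanic acid, in which C4 bears oxygen and N9, each through a double bond.

Gas phase, electronic energies, barriers from the minimum at the reactant end of the path; the geometries come from B3LYP-D3(BJ)/def2-SVP. At B3LYP/def2-SVP this step's barrier is 64.1 kcal/mol, at B3LYP-D3(BJ)/def2-SVP 63.4 kcal/mol: a move by -0.7 kcal/mol. For that change the class's median is -0.7 kcal/mol over 162 steps computed alike; eight of ten lie between -1.6 kcal/mol and +0.2 kcal/mol; this step lies inside that span. Here the allowance outweighs the class's median move, -0.7 kcal/mol; what carries over to a next step computed alike is the barrier at B3LYP/def2-SVP plus the class's median, with an allowance of 0.9 kcal/mol, as an estimate of the barrier at B3LYP-D3(BJ)/def2-SVP: in the class itself that held for eight of ten or more of the steps. With nothing added this step's barriers at B3LYP/def2-SVP and at B3LYP-D3(BJ)/def2-SVP lie 0.7 kcal/mol apart; once the median is added the distance is 0.0 kcal/mol (the sum: 63.4 kcal/mol): within the allowance. The 162 steps counted include this step.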